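Which bonds have to be made and broken in `CC[B:4](CC)[CH2:1][C:2](C(F)F)=[O:3]>>CC[B:4](CC)[O:3][C:2](C(F)F)=[CH2:1]`? You make B4-O3 and you break B4-C1. As drawn, from left to right, this step is a 1,3-shift of boron from carbon to oxygen in an alpha-boryl ketone.

What is the starting molecule? It is a ketone: C2 carries O3 through a double bond, and its two other bonds go to C1 and to a difluoromethyl group. That group has two fluorine atoms and one hydrogen on its carbon. Where is the boron? B4 is bonded to C1 and to two ethyl groups, three carbon neighbours in all, and C1 bears two hydrogens as well. O3, the atom that receives the boron, is bonded to C2 alone. What is new in the product? C1-C2 rises to a double bond, C2-O3 drops to a single bond, and O3 now bears B4. C1 is now a terminal methylene carbon, with no bond to boron.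

Barriers from the reactant at its lowest located minimum, in electronic energy, in the gas phase, on geometries optimised at B3LYP-D3(BJ)/def2-SVP. 15.1 kcal/mol at B3LYP-D3(BJ)/def2-SVP, 15.6 kcal/mol at B3LYP-D3(BJ)/def2-TZVP: this step's barrier moves by +0.5 kcal/mol between the two. Computed alike, 88 steps of its class show a median move of +1.4 kcal/mol; between +0.6 kcal/mol and +1.8 kcal/mol fall eight of ten moves: this step lies under the lower end of that span. Take what B3LYP-D3(BJ)/def2-SVP gives for the barrier of a next step computed alike, add the class's median, and the result estimates the B3LYP-D3(BJ)/def2-TZVP barrier within an allowance of 0.8 kcal/mol: of the steps counted, eight of ten or more bear that out. Left as they are, this step's two barriers are 0.5 kcal/mol apart; counting the median in, the sum is 16.5 kcal/mol, the distance 0.9 kcal/mol: outside the allowance; here the barrier at B3LYP-D3(BJ)/def2-SVP taken as it is lies nearer than the sum. The 88 steps counted do not include this step.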